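Start with what hangs on the reacting atoms, all of it there in the drawing: `COC(OC)/[CH:7]=[CH:4]/[CH2:3][O:9][C:6](C(Cl)(Cl)Cl)=[NH:5]>>COC(OC)[C@H:7]([CH:4]=[CH2:3])[NH:5][C:6](C(Cl)(Cl)Cl)=[O:9]`. The starting material, `COC(/[CH:7]=[CH:4]/[CH2:3][O:9][C:6](=[NH:5])C(Cl)(Cl)Cl)OC`, is a chain with an imidate at one end and a dimethyl acetal at the other. C3 is a methylene carbon, bonded to O9 on one side and to the alkene carbon C4 on the other. C4 carries one hydrogen and is double-bonded to C7, and that double bond is drawn trans. C7 also carries one hydrogen, and its remaining bond goes to the acetal carbon, which holds two methoxy groups and one hydrogen. So the acetal sits right next to C7, a reacting atom. O9 is singly bonded to C6. C6 bears a trichloromethyl group and is double-bonded to N5, which carries one hydrogen. The product, `[CH2:3]=[CH:4][C@H:7]([NH:5][C:6](=[O:9])C(Cl)(Cl)Cl)C(OC)OC`, holds the same groups in new places. C7 now bears N5, the acetal carbon, one hydrogen and a vinyl group made of C4 and C3, and it is drawn as a stereocentre. N5 stands between C7 and C6, and C6 bears O9 as a carbonyl oxygen beside the trichloromethyl group. C3 is now the methylene end of the vinyl group.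

The step drawn here, read from left to right, is a [3,3]-sigmatropic rearrangement of an allylic imidate to an amide (the Overman type).

Follow the atoms round the chain. N5-C7 forms, joining the nitrogen to the alkene carbon that bears the acetal. O9-C3 breaks, freeing the methylene carbon from oxygen. The drawn bonds between them shift as well: C6-O9 rises to a double bond, and N5-C6 drops to a single bond. C3-C4 rises to a double bond, and C4-C7 drops to a single bond. The trichloromethyl group stays on C6 and the acetal stays on C7. On the left of the drawing C6 is tied to the three-carbon unit through oxygen at C3; on the right it is tied through nitrogen at C7. At the saddle point the six atoms C3, C4, C7, N5, C6 and O9 form a ring, and they lie roughly as in the chair form of cyclohexane.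

At B3LYP-D3(BJ)/def2-SVP in the gas phase: electronic energies, counted from the minimum at the reactant end of the path; a bond's progress is the share made of its change in Wiberg bond order between the path's two ends. 27.1 kcal/mol up to the saddle point, -20.2 kcal/mol from end to end of the path. The saddle point has N5-C7 at 2.20 Å (bond order 0.28) and O9-C3 at 1.93 Å (bond order 0.41). At the saddle point the two forming and breaking bonds have come 41% of their way on the mean; its class, 221 steps computed alike, has a median of 44%, with eight of ten from 41% to 47%: this step lies at the lower edge of that span, within a point of its end. These steps split at their median reaction energy, -20.4 kcal/mol: the more downhill half has its saddle points at a median of 43%, the other half at 46%: 3 points apart, the more downhill half the less far along, but step by step the tie is weak (a correlation of +0.46 between reaction energy and progress; under +0.50): in this class the two halves do not part clearly; this step is of the less downhill half. Its class beside two others computed alike, in the order of their median reaction energies; each gives that median and the median of how far the bonds have come at the saddle points: a 1,3-dipolar cycloaddition of a carbonyl oxide to an alkene, 105 steps: -52.4 kcal/mol, 21%; this step's class, 221 steps: -20.4 kcal/mol, 44%; a selenoxide syn elimination, 78 steps: -6.5 kcal/mol, 46%. Of every 100 steps of this step's class 0 have the bond in N5-C7's place further along at the saddle point, 94 the one in O9-C3's place, and in 6 the two are level or no call can be made; in this step O9-C3 is the further along. In this step's class the bonds have come within 3 points of the class's median in eight of ten or more of the steps: so much to allow for on a next step of the class.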